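`c1ccc([C:5]#[N+:6][CH2-:7])cc1.C[CH:4]=[O:8]>>C[C@@H:4]1[C:5](c2ccccc2)=[N:6][CH2:7][O:8]1`

`[CH:5]#[N+:6][CH2-:7].C[CH:4]=[O:8]>>C[C@H:4]1[CH:5]=[N:6][CH2:7][O:8]1`

The pair shown is made of two reactions of a single class: from left to right as drawn, a 1,3-dipolar cycloaddition of a nitrile ylide to a carbonyl group each time.

One group is changed between the two reactions: C5 bears a phenyl group in the phenyl member and a hydrogen atom in the hydrogen member. In both members the left-hand side holds two separate molecules. One is the nitrile ylide, a chain of C5, N6 and C7 with a triple bond between C5 and N6, a formal positive charge on N6 and a formal negative charge on the methylene carbon C7. The other is acetaldehyde, whose carbonyl group joins C4 to O8 by a double bond. The right-hand side holds one molecule, a five-membered ring of C4, C5, N6, C7 and O8 that carries no formal charge. Two new bonds are present there, C5-C4 and C7-O8, and no bond is gone outright. C4-O8 drops to a single bond, and the link between C5 and N6 is drawn as a double bond in place of the triple bond. The changed group stands directly on C5, an atom whose bonds change, on both sides: at the end of the open chain on the left, and on the ring carbon bonded to C4 and N6 on the right.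

Structures are not part of the comparison: reactants and products are those of B3LYP-D3(BJ)/def2-SVP, and so are the harmonic frequencies; lower means more negative or less positive, and a lower member is named only where the two differ by more than 1.0 kcal/mol; one definition serves both members: right-hand side less left-hand side, taken between the separate, relaxed molecules of the two sides; the four reaction energies are computed at B3LYP-D3(BJ)/def2-SVP for the gas phase; in the free energies the temperature is 298.15 K and each molecule is an ideal gas at 1 atm; where two molecules become one, the free motion of two is traded for vibration in one, and the entropy so lost puts the reaction energy in free energy above the electronic one. In electronic energy the phenyl member shows a reaction energy of -56.2 kcal/mol, the hydrogen member one of -54.5 kcal/mol, so that the phenyl member lies 1.7 kcal/mol lower. For the reaction energy in free energy the calculation returns -36.3 kcal/mol for the phenyl member and -35.5 kcal/mol for the hydrogen member; neither is named as the lower, since 0.8 kcal/mol is too close to call. Subtracting the phenyl member's reaction energy from the hydrogen member's gives the energy of a formal exchange: the hydrogen member's reaction forwards, the phenyl member's backwards. Between electronic energy and free energy the shifts in reaction energy are +19.9 kcal/mol for the phenyl member, +19.0 kcal/mol for the hydrogen member; with its sign, the difference is +1.7 kcal/mol before and +0.8 kcal/mol after the change, 0.9 kcal/mol apart. From 33 reactions of this class 35 pairs were formed and counted: the median sizes are 19.6 kcal/mol for the shift of a reaction energy and 0.6 kcal/mol for the change of a difference; in eight pairs out of ten the change stays at 0.8 kcal/mol or less; ranking is possible in electronic energy for 25 pairs: in free energy the ranking comes out the same in 19, opposite in none, too close to call in 6; that count includes this pair. If a further pair from the class is to be judged, no correction is applied: the difference in electronic energy is taken over in free energy, and eight times out of ten that misses by 0.8 kcal/mol or less; of the 25 ranked pairs the ranking survives in 19; for a single reaction energy the median shift is 19.6 kcal/mol, two times the difference's 0.6 kcal/mol or more; the accuracy of the harmonic treatment is not what these counts test. Held against that rule, this pair's difference changes by 0.9 kcal/mol, outside the rule's 0.8 kcal/mol; the phenyl member lies lower in electronic energy, while in free energy no lower member can be named.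

How often such an estimate holds was counted on some computed cases of the class; for further cases it may hold less often.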